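In `C[C:7]1=[C:5](C)[C@@H:4](c2cccnc2)[C:3]1=O>>C[C:7](/[C:5](C)=[CH:4]/c1cccnc1)=[C:3]=O`, which bonds do you have to make and break? You break C3-C4, and you make new double bonds at C3-C7 and C5-C4, while C7-C5 drops to a single bond. As drawn, from left to right, this step is an electrocyclic ring opening of a cyclobutenone to a vinylketene. What is the molecule on the left? It is a four-membered carbon ring, with C3 bonded to C4 and C7 and C5 bonded to C4. C3 is the carbonyl carbon of the ring, and C7 and C5 are the two alkene carbons. What do you have on the right? You have an open chain, with the oxygen at one end and the pyridine ring at the other. C3 now stands between the oxygen and C7, with a double bond to each, and that is the ketene unit. C5 and C4 make up the vinyl part. What sits at the reacting atoms? C7 and C5 each bear a methyl group. C4 bears a hydrogen and the pyridine ring, which is bound through the pyridine carbon two bonds from the nitrogen. On the left, C4 is a stereocentre; on the right, it is an alkene carbon. Reaction energies are differences between the minima at the two ends of the path; the geometries come from B3LYP-D3(BJ)/def2-SVP and stay the same at both levels; all energies are electronic energies in the gas phase. The reaction energy of this step is 4.3 kcal/mol at B3LYP-D3(BJ)/def2-SVP, 6.8 kcal/mol at ωB97M-V/def2-TZVP; that is a shift of +2.5 kcal/mol. In this class, with 127 steps counted, the shift has a median of +3.3 kcal/mol, eight of ten from +1.9 kcal/mol to +5.0 kcal/mol; among those counted, this step lies inside that span. With a further step of this class in hand, the class's rule gives its reaction energy at ωB97M-V/def2-TZVP as the one at B3LYP-D3(BJ)/def2-SVP plus 3.3 kcal/mol, allowing 1.7 kcal/mol (how far the span above reaches from its median); that margin is on the change of level alone. Worked on this step, 4.3 kcal/mol plus 3.3 kcal/mol makes 7.6 kcal/mol, against 6.8 kcal/mol at ωB97M-V/def2-TZVP, 0.8 kcal/mol away, inside the margin.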